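`CC(=O)[N-:6][N+:1](C)=[CH2:3].C/[CH:9]=[CH:8]/C=O`

C3-C9 and N6-C8 are the bonds to make in `CC(=O)[N-:6][N+:1](C)=[CH2:3].C/[CH:9]=[CH:8]/C=O>>CC(=O)[N:6]1[N:1](C)[CH2:3][C@H:9](C)[C@H:8]1C=O`. As drawn, from left to right, this step is a 1,3-dipolar cycloaddition of an azomethine imine to an alkene. The azomethine imine `[CH2:3]=[N+:1](C)[N-:6]C(C)=O` is a three-atom chain, N6, N1, C3. N6 carries the formal negative charge and an acetyl group. N1 carries the formal positive charge and a methyl group, and it is double-bonded to C3. C3 is a methylene end with two hydrogens. The alkene `C/[CH:9]=[CH:8]/C=O` has its double bond between C9 and C8, drawn trans: C9 bears a methyl group and one hydrogen, C8 bears a formyl group and one hydrogen. Note which ends pair up: the methylene end C3 bonds to the methyl-bearing carbon C9, and the acetylated nitrogen N6 bonds to the formyl-bearing carbon C8. C3-N1 drops to a single bond, and C9-C8 drops to a single bond. The product `CC(=O)[N:6]1[C@H:8](C=O)[C@@H:9](C)[CH2:3][N:1]1C` is a neutral five-membered ring made of N6, N1, C3, C9 and C8, with both formal charges gone. C9 and C8 are now stereocentres, each drawn with a defined configuration, and the formyl group on C8 stands next to the acetylated ring nitrogen. One level throughout, B3LYP-D3(BJ)/def2-SVP, geometries and harmonic frequencies included; 298.15 K, ideal gases at 1 atm each; in this class two molecules meet at the saddle point; each barrier is taken from the separated molecules. This step's numbers are for its exo transition state. To reach a free energy of activation the electronic barrier is corrected for zero-point energy, for thermal enthalpy and, through minus the temperature times its change, for entropy. This step's barrier: 3.9 kcal/mol in electronic energy, 18.9 kcal/mol in free energy; the correction is +15.0 kcal/mol. The entropy term alone comes to +14.0 kcal/mol: at the saddle point two molecules move as one unit, and free motion has turned into vibration. Four in five of 101 counted steps of the class show a correction from +13.8 kcal/mol to +15.4 kcal/mol, median +14.6 kcal/mol; this step's correction lies inside that range. With only the electronic barrier of a further step in hand: add 14.6 kcal/mol, keep 0.8 kcal/mol as margin; at least four of five counted steps lay inside. 3.9 kcal/mol plus 14.6 kcal/mol makes 18.5 kcal/mol; computed: 18.9 kcal/mol; the gap, 0.4 kcal/mol, lies inside the margin. On the same geometries the more reliable ωB97M-V/def2-TZVP gives this step an electronic barrier of 11.2 kcal/mol.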